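`C/C=C/C=C/[C@H](O)C(F)(F)[C:9](C(C)(C)C)=[O:2].[FeH2:1]<-1<-2(<-[P:3](c3ccccc3)(c3ccccc3)CC[NH:6]1CC[P:8]2(c1ccccc1)c1ccccc1)<-[C-]#[O+]`

On both sides of this step the iron keeps H1a, N6 keeps H6, and C9 keeps its tert-butyl group and its difluorinated neighbour, with the hydroxyl and the diene chain one carbon on. O2 starts as the carbonyl oxygen on C9 and ends as an alkoxide oxygen on that same carbon, and the iron carries a positive charge in the end form. How steep is the climb when H1b leaves the iron for C9? The step, as drawn: `C/C=C/C=C/[C@H](O)C(F)(F)[C:9](C(C)(C)C)=[O:2].[FeH2:1]<-1<-2(<-[P:3](c3ccccc3)(c3ccccc3)CC[NH:6]1CC[P:8]2(c1ccccc1)c1ccccc1)<-[C-]#[O+]>>C/C=C/C=C/[C@H](O)C(F)(F)[C@H:9](C(C)(C)C)[O-:2].[FeH+:1]<-1<-2(<-[C-]#[O+])<-[P:8](c3ccccc3)(c3ccccc3)CC[NH:6]1CC[P:3]2(c1ccccc1)c1ccccc1`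

What happens here is the shift of a hydride from a pincer complex of iron to a carbonyl group, as far as the ion pair. In the drawing C9-H1b forms, and Fe1-H1b breaks. The neural network potential OrbMol v2 supplied the coordinates and energies. Start with the metal. At the start Fe1 carries carbon monoxide and an amine pincer with two diphenylphosphino arms, and H1a and H1b are bonded to it too. The complex was taken as a singlet throughout. The two molecules make up one complex at the start.

The forecaster had the structures, the type of step, the method and a remark on the start, and no number. The forecaster began at the metal, where H1a and H1b lay opposite each other, each weakening the bond across from it, and judged H1b unusually hydridic and ready to leave, with the donating phosphine arms and the amine adding to the push while carbon monoxide withdrew only a little. At the acceptor it weighed the neighbouring difluorinated carbon, which made C9 electrophilic, against the tert-butyl group, which crowded C9 and resisted pyramidalisation against the phenyl rings, and it took these effects as partly cancelling, which left a modest barrier. It then counted the separation of charge as costly in the gas phase. Against that cost it set the new alkoxide at O2, stabilised by the withdrawing fluorines and able to accept hydrogen bonds from H6 on N6 and from the nearby hydroxyl, and the iron cation, left with an open site that H1a strongly stabilised. It therefore placed the ion pair only slightly uphill and judged the reverse barrier substantial. A mildly endothermic step pointed to a saddle point somewhat late, though not extremely so, and it stretched Fe1-H1b moderately beyond an ordinary iron-hydride bond. C9-H1b it kept long at the saddle point, well beyond a finished bond, reasoning that hydride transfers from such rich metals occur at long range.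

Now the calculation. OrbMol v2 approximates ωB97M-V/def2-TZVPD, and a small network taught at this level on similar steps corrected the electronic energies. Zero-point energy is not part of the electronic energies, and a hydrogen moves in this step. Gas-phase electronic energy is meant, measured from the first minimum. The step takes a climb of 12.0 kcal/mol to the saddle point. Just one starting conformer and arrangement of the partners was followed. For the barrier the guess, 12.0 kcal/mol, equals what was computed. Counted from the start, the final form is 4.3 kcal/mol higher, and on end minus start the forecaster gave 3.0 kcal/mol, which is 1.3 kcal/mol too low. The step ends at an ion pair, in which O2 is held by H6 on N6. The drawing omits it, but at the end H1b is still held by Fe1 as well. The second minimum sits behind 7.7 kcal/mol for the reverse step.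

Turn to the geometry of the saddle point. C9-H1b is 1.60 Å at the transition state, and at the transition state Fe1-H1b stands at 1.71 Å. The forecast of 1.50 Å for C9-H1b at the transition state proved 0.10 Å too short, and the guess of 1.72 Å for Fe1-H1b in the transition structure turned out 0.01 Å too long. O2···H6 measures 1.88 Å in the transition structure, and N6-H6 is 1.03 Å at the transition state. At the transition state O2-C9 stands at 1.25 Å. Fe1-H1a is 1.51 Å at the saddle point, and Fe1-N6 reads 2.06 Å in the transition state. At the saddle point Fe1-P8 is 2.19 Å, and at the saddle point Fe1-P3 comes to 2.20 Å. Bond lengths at the start and the end are left out, as too few were checked. The remaining steps of the cycle were not calculated.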